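`N/[C-:6]=C/[N@@H+:2](N)[CH3:5]`

Let us take two bonds, C5-C6 and C5-N2, and look at them in this reaction: `N/[C-:6]=C/[N@@H+:2](N)[CH3:5]>>N/[C:6](=C/[NH:2]N)[CH3:5]`. This step is classed by the bonds that change in it: a carbon-carbon bond forms and a carbon-nitrogen bond breaks; the other members are steps that start from one molecule, taken from a public data set and computed anew, that share this pattern. Of a structure only the changing bonds, and which of them have an atom in common, decide on membership; 10 non-hydrogen atoms is the largest member's size.

What are you looking at in the reactant? It is one open-chain molecule with two formal charges, a plus on N2 and a minus on C6, and its net charge is zero. What sits on N2? You find four substituents there: a hydrogen, an amino group, the methyl carbon C5 and an unlabelled carbon. That unlabelled carbon bears one hydrogen and is double-bonded to C6. And C6? It carries an amino group, the double bond and the minus charge. How are the reacting atoms placed in the drawing? N2, the unlabelled carbon and C6 stand in a row of three atoms, and C5 is attached at the N2 end. Which bonds change? C5-N2 breaks and C5-C6 forms in the same step, so C5 passes from one end of the row to the other. What is new in the product? C6 now bears the methyl group beside its amino group, N2 has three substituents, and neither atom carries a formal charge.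

Geometries from B3LYP-D3(BJ)/def2-SVP; on them electronic energies in the gas phase, barriers from the minimum at the reactant end of the path. -0.5 kcal/mol: by so much this step's barrier moves from M06-2X/def2-TZVP, 45.3 kcal/mol, to ωB97M-V/def2-TZVP, 44.8 kcal/mol. The 155 steps of its class computed alike show -0.4 kcal/mol in the median for that change, eight of ten between -1.3 kcal/mol and +1.2 kcal/mol: this step lies inside that span. A small median move, -0.4 kcal/mol: the allowance is what to mind; what carries over to a next step computed alike is the barrier at M06-2X/def2-TZVP plus the class's median, with an allowance of 1.6 kcal/mol, as an estimate of the barrier at ωB97M-V/def2-TZVP: the sum lay that near in eight of ten or more of the steps counted. Taken as it is, this step's barrier at M06-2X/def2-TZVP misses the one at ωB97M-V/def2-TZVP by 0.5 kcal/mol; with the median added it reads 44.9 kcal/mol and misses by 0.1 kcal/mol: within the allowance. This step is one of the 155 steps counted.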